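The bonds to be made and broken carry the atom labels of the drawn reaction, `[CH2:3]=[NH+:8][CH2-:9].FC(F)[C:6]1=[CH:7]CCC1>>FC(F)[C@@:6]12CCC[C@@H:7]1[CH2:9][NH:8][CH2:3]2`. The step drawn here, read from left to right, is a 1,3-dipolar cycloaddition of an azomethine ylide to an alkene. The ring that holds the reacting double bond sits under the dipole's middle atom, and the group on that ring's reacting carbon points away from that atom. Two bonds form, C3-C6 and C9-C7. No bond is drawn as broken outright: C3-N8 drops to a single bond, and C6-C7 drops to a single bond. The left side holds two molecules. The azomethine ylide `[CH2:3]=[NH+:8][CH2-:9]` is an open chain of three heavy atoms, C3, N8 and C9, with a double bond between C3 and N8. N8 bears one hydrogen and a formal positive charge, and C9 bears a formal negative charge. The alkene `FC(F)[C:6]1=[CH:7]CCC1` is a five-membered carbocycle with its double bond, C6-C7, inside the ring. C6 carries a difluoromethyl group, and C7 carries one hydrogen. The right side holds one molecule, the bicyclic amine `FC(F)[C@@:6]12CCC[C@@H:7]1[CH2:9][NH:8][CH2:3]2`. Its new five-membered ring contains C3, N8, C9, C7 and C6, and it shares the C6-C7 bond with the carbocycle. The product carries no formal charge, and N8 is a neutral secondary amine nitrogen. C6 now has no hydrogen on it, and the drawing gives both C6 and C7 a defined configuration as stereocentres. Both reaction energies are differences between the separate, relaxed molecules of the two sides, product side less reactant side; a single level serves throughout, B3LYP-D3(BJ)/def2-SVP in the gas phase, for geometries and harmonic frequencies too; the class is one in which two molecules become one. This step's reaction energy: -69.2 kcal/mol in electronic energy, -62.8 kcal/mol with zero-point energy; the correction is +6.4 kcal/mol. Zero-point energy is what vibrations hold even at absolute zero; where two molecules join, part of their translation and rotation turns into new vibrations, which add to the product side's zero-point energy. Taking every class together, over 22,029 computed steps in which two molecules become one, none larger than 28 non-hydrogen atoms, the median of the corrections is +4.5 kcal/mol and four in five fall between +3.4 kcal/mol and +5.6 kcal/mol; for a similar step of a class not counted here: add 4.5 kcal/mol to its electronic reaction energy; margin 1.1 kcal/mol. That margin comes from the classes counted, most of them cycloadditions, and holds less often outside them. Within the class, over 449 counted steps, the correction has its median at +5.2 kcal/mol; +4.6 kcal/mol to +6.3 kcal/mol holds four of five; this step lies over that range. On a further step of the class the estimate of the reaction energy with zero-point energy is its electronic reaction energy plus 5.2 kcal/mol, give or take 1.1 kcal/mol, that range's farthest reach from its median; neither margin says how accurate a reaction energy is at this level: each measures the spread of the correction. On this step, by the count of molecules alone, -69.2 kcal/mol plus 4.5 kcal/mol gives -64.7 kcal/mol, 1.9 kcal/mol from the computed -62.8 kcal/mol: outside the count's margin of 1.1 kcal/mol. With the class known, -69.2 kcal/mol plus 5.2 kcal/mol comes to -64.0 kcal/mol, which leaves 1.2 kcal/mol to the computed -62.8 kcal/mol, outside the class's margin of 1.1 kcal/mol; here the class's rule comes nearer.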